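`CC[C-:10]([N+:1]#[C:5]C)[CH:8]=[C:4](C)[CH3:2]>>CC[C:10](/[N:1]=[CH:5]/C)=[CH:8]/[C:4](C)=[CH2:2]`

`C[C:5]#[N+:1][C-:10](c1c(F)c(F)c(F)c(F)c1F)[CH:8]=[C:4](C)[CH3:2]>>C/[CH:5]=[N:1]/[C:10](c1c(F)c(F)c(F)c(F)c1F)=[CH:8]\[C:4](C)=[CH2:2]`

The pair shown is made of two reactions of a single class: each time, from left to right as drawn, a [1,6] shift of hydrogen from a methyl group, cis to the dipole on the far carbon of the vinyl group, to the nitrile carbon of a C-vinyl nitrile ylide, giving a 2-azatriene.

One group apart, nothing else: C10 carries an ethyl group in the ethyl member and a pentafluorophenyl group in the pentafluorophenyl member. Left-hand side, both members: a nitrile ylide. C5, bearing a methyl group, is triple-bonded to N1, which has the formal positive charge. C10 has the formal negative charge and is bonded to N1 and C8. C8 is double-bonded to C4, and C4 bears two methyl groups, one of them C2 with H2 on it. Right-hand side, both members: a neutral azatriene, with no formal charges left. H2-C5 forms and H2-C2 breaks, so C5 now has the former H2 and C2 is a methylene end. C2-C4 rises to a double bond, C8-C10 rises to a double bond, and C4-C8 drops to a single bond. The carbon-nitrogen triple bond of the left-hand side is a double bond on the right-hand side. Note for later: on both sides the changed group is attached to C10, one end of C8-C10, so it stands directly on an atom whose bonds change. From C10, C5 lies two bonds off by way of N1, and C2 three bonds off by way of C8 and C4.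

For both members the reaction energy is taken between the reactant and the product, each at its lowest located minimum, right-hand side less left-hand side; reaction energies are ranked with their signs, the more negative being the lower, and not ranked at 1.0 kcal/mol or less apart; only the medium changes; the reaction energies stay electronic and at B3LYP-D3(BJ)/def2-SVP; the four numbers rest on the structures optimised in the gas phase.

The ethyl member's reaction energy in the gas phase amounts to -21.8 kcal/mol, the pentafluorophenyl member's to -18.5 kcal/mol: the ethyl member is lower in reaction energy by 3.3 kcal/mol.

The ethyl member has a reaction energy of -21.6 kcal/mol in a conductor-like polarizable continuum model of toluene, the pentafluorophenyl member one of -19.0 kcal/mol: a difference of 2.6 kcal/mol, and the ethyl member lies lower.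

The pentafluorophenyl member's reaction energy less the ethyl member's equals the energy of an exchange on paper, in which the pentafluorophenyl member's reaction runs forwards and the ethyl member's backwards.

The shifts from the gas phase to the conductor-like model of toluene are +0.2 kcal/mol (the ethyl member) and -0.5 kcal/mol (the pentafluorophenyl member): the difference goes from +3.3 kcal/mol to +2.6 kcal/mol, a change of 0.7 kcal/mol.

Within the class (123 counted pairs from 113 reactions), this change of medium shifts a reaction energy by 0.2 kcal/mol and the difference within a pair by 0.2 kcal/mol, median sizes; in eight pairs out of ten the difference changes by at most 0.3 kcal/mol; ranking is possible in the gas phase for 88 pairs: in the conductor-like model of toluene the ranking comes out the same in 82, opposite in none, too close to call in 6; the pairs counted for the class include this pair.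

If a further pair from the class is to be judged, the difference in the conductor-like model of toluene can be put equal to the one in the gas phase, a rule that is off by 0.3 kcal/mol or less eight times out of ten; of the 88 ranked pairs the ranking survives in 82; for a single reaction energy the median shift, 0.2 kcal/mol, is not above the 0.2 kcal/mol by which a difference changes; whether the continuum model is right in itself, these counts do not say.

This pair: a change of 0.7 kcal/mol in the difference, outside the 0.3 kcal/mol that covers eight pairs in ten; the ranking is the same both times: the ethyl member lies lower in the gas phase and in the conductor-like model of toluene.

How often such an estimate holds was counted on some computed cases of the class; for further cases it may hold less often.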